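Drawn as `C/[N:8]=[CH:4]/[C:5](=[O:3])[NH2:9]>>C[N:8]([CH:4]=[C:5]=[O:3])[NH2:9]`, the reactant carries a methyl group on the imine nitrogen N8 and an amino group, N9, on the carbonyl carbon C5, which stands next to C4. In this step, as in every member of its class, a nitrogen-nitrogen bond forms, a carbon-nitrogen bond breaks, a carbon-carbon single bond becomes a double bond and a carbon-nitrogen double bond becomes a single bond; the members are steps that start from one molecule, all from a public data set and recomputed here. The sorting looks at the changing bonds and at which of them share an atom, at nothing beyond in the molecule; the members hold up to 9 non-hydrogen atoms. The reactant is an open-chain amide whose carbonyl carbon C5 is joined directly to the imine carbon C4. C4 bears one hydrogen and a double bond to N8; C5 bears the oxygen O3 as well, and N9 bears two hydrogens. N9 and N8 are not bonded in the reactant: C5 and C4 stand between them. In the step the N9-N8 bond forms and the C5-N9 bond breaks, carrying the amino group from carbon to nitrogen. C5-C4 rises to a double bond and C4-N8 drops to a single bond. At the saddle point four of the five labelled atoms form a ring, and the fifth lies outside it. New in the product is a ketene unit, with C5 double-bonded to both C4 and O3, and a hydrazine nitrogen, N8, which bears the methyl group, C4 and the amino group. Barriers from the minimum at the reactant end of the path, in electronic energy, in the gas phase, on geometries optimised at B3LYP-D3(BJ)/def2-SVP. 94.0 kcal/mol at B3LYP/def2-SVP, 93.3 kcal/mol at B3LYP-D3(BJ)/def2-SVP: this step's barrier moves by -0.7 kcal/mol between the two. Among the 67 steps of its class computed alike the median move is -0.4 kcal/mol; between -1.0 kcal/mol and 0.0 kcal/mol lie eight of ten: this step lies inside that span. The class's median move is small, -0.4 kcal/mol, so it is the allowance that counts; for a next step computed alike expect the barrier at B3LYP-D3(BJ)/def2-SVP within 0.6 kcal/mol of its barrier at B3LYP/def2-SVP plus the class's median: it held in eight of ten or more of these steps. Left as it stands, this step's 94.0 kcal/mol at B3LYP/def2-SVP lies 0.7 kcal/mol from its barrier at B3LYP-D3(BJ)/def2-SVP; the class's median added gives a sum of 93.6 kcal/mol, 0.3 kcal/mol away: within the allowance. This step is itself among the 67 steps counted.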